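Reading the drawing for what sits on and next to the reacting atoms: `[CH:3]#[N+:2][NH-:6].COC[C:1]#[N:4]>>COC[c:1]1[nH:6][n:2][cH:3][n:4]1`. As drawn, from left to right, this step is a 1,3-dipolar cycloaddition of a nitrile imine to a nitrile.

The left partner has nothing on it beyond hydrogen. C3 carries one hydrogen, N6 carries one hydrogen, and N2 in the middle carries no substituent at all. Formal charges are plus on N2 and minus on N6. C3 is joined to N2 by a triple bond, and N2 is joined to N6 by a single bond.

The right partner is methoxyacetonitrile, and all of its substitution sits on one side. C1, the nitrile carbon, is joined to a methylene group, and that methylene carries the ether oxygen with its methyl group. The oxygen is therefore not attached to C1 directly: the methylene stands between them. N4, the other end of the triple bond, bears nothing.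

Now pair up the ends. C3 meets N4, and N6 meets C1. Two bonds form, C3-N4 and N6-C1. The triple bond C3-N2 drops to a double bond, and the triple bond N4-C1 drops to a double bond. At the saddle point the reacting atoms C1, N4, C3, N2 and N6 form a ring of five atoms.

The product is a neutral triazole, a new five-membered ring with no formal charges left. C1 now bears the methoxymethyl group, N6 and C3 each keep their hydrogen, and N2 and N4 are ring nitrogens bearing none.

Geometries from B3LYP-D3(BJ)/def2-SVP; on them electronic energies in the gas phase, barriers from the separated molecules. 8.6 kcal/mol at B3LYP/def2-SVP, 4.4 kcal/mol at B3LYP-D3(BJ)/def2-SVP: this step's barrier moves by -4.2 kcal/mol between the two. In its class, 32 steps computed alike, the same change comes to -5.5 kcal/mol in the median and to between -6.8 kcal/mol and -4.6 kcal/mol in eight of ten: this step lies over the upper end of that span. What to allow for on a next step of this class computed alike: 1.3 kcal/mol around the barrier at B3LYP/def2-SVP with the class's median added, as in eight of ten or more of these steps. For this step too the sum came within the allowance: 3.1 kcal/mol, 1.3 kcal/mol from its barrier at B3LYP-D3(BJ)/def2-SVP; that allowance is the span's longer side: a step can lie beyond the nearer end of the span and within the allowance; with nothing added the two barriers lie 4.2 kcal/mol apart; this step is itself among the 32 steps counted.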